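`CCCC[S:8]C.C=C[CH2:7][Br:6]`

I start with the groups. S8 in `CCCC[S:8]C` carries a butyl group and a methyl group. C7 in `C=C[CH2:7][Br:6]` carries Br6 and stands next to the vinyl group. The double bond is there on both sides of the arrow. The other side shows `C=C[CH2:7][S@+:8](C)CCCC` and `[Br-:6]`. S8 now holds three carbon groups and a positive charge. Two neutral molecules go in, and a cation and an anion come out. Two bonds change: S8-C7 forms and C7-Br6 breaks. I commit to that reading.

The step drawn here, read from left to right, is a bimolecular alkylation of a sulfide by an alkyl halide to a sulfonium salt.

What would someone expect from the structures alone? The forecaster pictured S8 attacking C7 from the side opposite Br6. It reasoned that a primary carbon should leave that back side open. It thought the vinyl group should help the transition state through conjugation. It argued that bromide should be a good leaving group. It judged soft sulfur a good match for a soft allylic carbon. It assumed the two unbranched alkyl groups on S8 would stay out of the way. It expected the polar medium to ease the charge separation. It expected a barrier below that of a simple primary bromide with a neutral sulfide.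

The end of the step should look different. The forecaster thought two ions from two neutral molecules should be costly in electronic energy. It expected the continuum to pay back only part of that cost. It reasoned that a stable sulfonium and the new sulfur-carbon bond should limit the cost. It expected the products to end above the separated reactants.

Nothing has a height yet, so I need one. What follows is electronic energy at ωB97M-V/def2-TZVP on geometries from B3LYP-D3(BJ)/ma-def2-SVP (with p functions on hydrogen) in a conductor-like polarizable continuum model of acetonitrile wherever nothing else is named, with each barrier counted from the separated molecules; the geometries were optimised in that medium too. I begin with the plainest number. For the saddle point the calculation gives a 13.9 kcal/mol barrier in electronic energy above the separated molecules at ωB97M-V/def2-TZVP//B3LYP-D3(BJ)/ma-def2-SVP (with p functions on hydrogen) in a conductor-like polarizable continuum model of acetonitrile. On that height, the blind forecast of 18.0 kcal/mol for the barrier in electronic energy above the separated molecules at ωB97M-V/def2-TZVP//B3LYP-D3(BJ)/ma-def2-SVP (with p functions on hydrogen) in a conductor-like polarizable continuum model of acetonitrile came out 4.1 kcal/mol too high.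

I hold the saddle point fixed now and change only the kind of energy. With zero-point energy, the calculation has a 14.1 kcal/mol barrier in electronic energy with zero-point energy above the separated molecules at ωB97M-V/def2-TZVP//B3LYP-D3(BJ)/ma-def2-SVP (with p functions on hydrogen) in a conductor-like polarizable continuum model of acetonitrile. Enthalpy comes next, as a 14.4 kcal/mol barrier in enthalpy above the separated molecules at ωB97M-V/def2-TZVP//B3LYP-D3(BJ)/ma-def2-SVP (with p functions on hydrogen) in a conductor-like polarizable continuum model of acetonitrile.

The free energy of activation is the free energy of the saddle point minus that of the starting molecules, at a stated temperature and standard state. The harmonic treatment brings a 24.5 kcal/mol barrier in free energy (harmonic, 1 atm) above the separated molecules at ωB97M-V/def2-TZVP//B3LYP-D3(BJ)/ma-def2-SVP (with p functions on hydrogen) in a conductor-like polarizable continuum model of acetonitrile. Low modes after Grimme give a 26.2 kcal/mol barrier in free energy (low modes after Grimme, 1 atm) above the separated molecules at ωB97M-V/def2-TZVP//B3LYP-D3(BJ)/ma-def2-SVP (with p functions on hydrogen) in a conductor-like polarizable continuum model of acetonitrile. The standard state is the last switch. With that switch the low-mode treatment stands at a 24.3 kcal/mol barrier in free energy (low modes after Grimme, 1 M) above the separated molecules at ωB97M-V/def2-TZVP//B3LYP-D3(BJ)/ma-def2-SVP (with p functions on hydrogen) in a conductor-like polarizable continuum model of acetonitrile. The harmonic treatment in the same standard state stands at a 22.6 kcal/mol barrier in free energy (harmonic, 1 M) above the separated molecules at ωB97M-V/def2-TZVP//B3LYP-D3(BJ)/ma-def2-SVP (with p functions on hydrogen) in a conductor-like polarizable continuum model of acetonitrile.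

Every barrier so far counts from the separated molecules. I move the zero now. The two partners can also start as a complex. From that complex the calculation reports a 16.6 kcal/mol barrier in electronic energy above the complex of the two partners at ωB97M-V/def2-TZVP//B3LYP-D3(BJ)/ma-def2-SVP (with p functions on hydrogen) in a conductor-like polarizable continuum model of acetonitrile. In free energy the same start yields a 17.2 kcal/mol barrier in free energy (low modes after Grimme, 1 M) above the complex of the two partners at ωB97M-V/def2-TZVP//B3LYP-D3(BJ)/ma-def2-SVP (with p functions on hydrogen) in a conductor-like polarizable continuum model of acetonitrile.

Next, the distance between the two zeros themselves. Counted from the complex of the two partners the barrier in electronic energy at B3LYP-D3(BJ)/ma-def2-SVP (with p functions on hydrogen) in a conductor-like polarizable continuum model of acetonitrile is 3.3 kcal/mol higher than counted from the separated molecules. One caution: in a basis of this size each partner borrows the other's basis functions once the two are close, which lowers the complex and the transition state by a few kcal/mol against the separated molecules (basis-set superposition).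

Now, where does the step lead? The path ends with a -12.1 kcal/mol reaction energy in electronic energy between the minima at the two ends of the path at ωB97M-V/def2-TZVP//B3LYP-D3(BJ)/ma-def2-SVP (with p functions on hydrogen) in a conductor-like polarizable continuum model of acetonitrile. The path also shows a -12.3 kcal/mol reaction energy in electronic energy between the minima at the two ends of the path at B3LYP-D3(BJ)/ma-def2-SVP (with p functions on hydrogen) in a conductor-like polarizable continuum model of acetonitrile. The step has a -8.1 kcal/mol reaction energy in electronic energy between the separate, relaxed molecules of the two sides at ωB97M-V/def2-TZVP//B3LYP-D3(BJ)/ma-def2-SVP (with p functions on hydrogen) in a conductor-like polarizable continuum model of acetonitrile. The blind forecast of 4.0 kcal/mol for the reaction energy in electronic energy between the separate, relaxed molecules of the two sides at ωB97M-V/def2-TZVP//B3LYP-D3(BJ)/ma-def2-SVP (with p functions on hydrogen) in a conductor-like polarizable continuum model of acetonitrile came out 12.1 kcal/mol too high.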